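Look at the reaction as drawn: `FC[C:7]#[CH:9].C[B:1](C)[Cl:8]>>C[B:1](C)/[C:7](CF)=[CH:9]\[Cl:8]`. Start with what sits on the reacting atoms. C7 is the inner alkyne carbon and carries a fluoromethyl group, while C9 is the terminal alkyne carbon and carries one hydrogen. B1 carries two methyl groups as well as Cl8. Partner A is `[CH:9]#[C:7]CF`, which bears C7 and C9, and partner B is `C[B:1](C)[Cl:8]`, which bears B1 and Cl8. The step drawn here, read from left to right, is a haloboration of an alkyne, boron and the halogen adding to one side over four centres.

What has to change? Two bonds form, C7-B1 and C9-Cl8, and one breaks, B1-Cl8. The C7-C9 triple bond drops to a double bond. The methyl groups stay on boron, the fluoromethyl group stays on C7, and the hydrogen stays on C9. So you have several open questions. Does the chlorine leave boron and reach carbon in one stage, or does the path pass through an intermediate? How far has each bond come at the saddle point? Which partner gives electrons? What does it cost to bend each partner into shape?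

Take the shape of the path. The path runs in one stage. Now look at the saddle point itself, where the optimised structure has 1.75 Å for C7-B1 and 2.43 Å for C9-Cl8 and 2.00 Å for B1-Cl8 at the transition state. The breaking bond starts from B1-Cl8 measuring 1.79 Å at the reactant end of the path. The two new bonds finish with C7-B1 measuring 1.58 Å at the product end of the path and C9-Cl8 measuring 1.75 Å.

To follow the bonds in finer detail, you need one convention: the charges are IAO charges and the bond orders are of Wiberg's kind, in the IAO basis, at B3LYP-D3(BJ)/def2-SVP. How far has each new bond come? C7-B1 has covered 58% of the way to its product bond order at the transition state, and C9-Cl8 has covered 24% of the way to its product bond order. C7-B1 is further along than C9-Cl8 at the transition state. And the bond that breaks? B1-Cl8 has covered 37% of the way to its product bond order at the transition state. What about the two bonds at Cl8, the one it makes and the one it loses? Along the path C9-Cl8 and B1-Cl8 change together. Where does that leave the saddle point overall? The three forming and breaking bonds have made 40% of their change in bond order on average at the transition state, and the saddle point is early.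

Which way does charge move? Partner A has given up 0.25 e of charge at the transition state, and partner B has taken up 0.25 e of charge at the transition state. On the alkyne end, you find a charge of -0.19 e on C9 at the reactant end of the path and a charge of 0.01 e on C9 at the transition state. The chlorine shows a charge of -0.11 e on Cl8 at the reactant end of the path and a charge of -0.22 e on Cl8 at the transition state.

How high is the climb? The setting, unless another is named: enthalpy, B3LYP-D3(BJ)/def2-TZVP//B3LYP-D3(BJ)/def2-SVP, the gas phase, with a barrier measured from the complex of the two partners. The calculation finds a barrier of 20.5 kcal/mol above the complex of the two partners, in enthalpy at B3LYP-D3(BJ)/def2-TZVP//B3LYP-D3(BJ)/def2-SVP in the gas phase. And the price of bending each partner into shape? The electronic distortion energy of partner A at B3LYP-D3(BJ)/def2-SVP in the gas phase, 12.2 kcal/mol, is smaller than that of partner B, 24.2 kcal/mol. Against that cost stands an electronic interaction energy of -21.6 kcal/mol between the two distorted partners at the transition state at B3LYP-D3(BJ)/def2-SVP in the gas phase.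

Where does the step end? The path closes with a -8.2 kcal/mol reaction energy between the minima at the two ends of the path, in enthalpy at B3LYP-D3(BJ)/def2-TZVP//B3LYP-D3(BJ)/def2-SVP in the gas phase.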